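A forecaster seeing `c1ccc([CH:9]=[N+:8]=[N-:4])cc1.C[C:6]#[C:5]c1ncco1>>C[C:6]1=[C:5](c2ncco2)[C@H:9](c2ccccc2)[N:8]=[N:4]1` would first note the two ends of the diazo unit, C9 and N4, and the two alkyne carbons that they must reach. As drawn, from left to right, this step is a 1,3-dipolar cycloaddition of a diazo compound to an alkyne. Partner A is `[N-:4]=[N+:8]=[CH:9]c1ccccc1`, which bears N4, N8 and C9, and partner B is `C[C:6]#[C:5]c1ncco1`, which bears C5 and C6. In the drawn structures C9 bears the phenyl ring and one hydrogen, C5 bears the oxazole ring, and C6 bears the methyl group. Two bonds form, C9-C5 and N4-C6, and they close a five-membered ring made up of C5, C6, N4, N8 and C9. C9-N8 drops to a single bond. The triple bond between C5 and C6 is drawn double in the product, and N4 and N8 are joined by a double bond there.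

The forecaster thought of C9-C5 as the strongest new interaction. It reasoned that this bond should also have the best orbital overlap. It expected this bond to be further along at the transition state than N4-C6. The forecaster reasoned that the nitrogen end should be a poorer partner, and it mistook the methyl-bearing C6, which the oxazole ring makes the more electrophilic alkyne carbon, for the less activated one. N4-C6 was therefore expected to stay the longer of the two contacts. The forecaster judged that the reorganisation on the way to the ring should be moderate, and that the transition state should sit roughly midway along the path. It concluded that the transition state should be called central. For the barrier, the forecaster argued that the loss of translational and rotational freedom should add an entropic cost. It assumed that alkynes should react more slowly with diazo compounds than the corresponding alkenes. The forecaster reasoned that the phenyl ring should raise the frontier orbital of the dipole, and that the oxazole ring should lower the acceptor orbital of the alkyne. It judged that these two groups should offer modest electronic help.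

In the calculation the saddle point carries a single imaginary frequency of 408i cm-1, and the path has a single stage. The finished ring has a C9-C5 distance of 1.51 Å at the product end of the path. The optimised saddle point has a C9-C5 distance of 2.25 Å at the transition state. The forecast of 2.20 Å for C9-C5 proved 0.05 Å too short, which counts as a hit. The new carbon-nitrogen bond comes next, with an N4-C6 distance of 1.43 Å at the product end of the path. At the saddle point the computed structure has an N4-C6 distance of 2.28 Å at the transition state. The forecast of 2.60 Å for N4-C6 proved 0.32 Å too long. The motion across the saddle point divides between the two new contacts: C9-C5 makes up 54% of the stretching of the two forming bonds in the imaginary mode, and N4-C6 makes up 46% of the stretching of the two forming bonds in the imaginary mode.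

How far have the bonds come at this point? By bond order is meant the Wiberg bond order in the IAO basis, by charge the IAO charge, at B3LYP-D3(BJ)/def2-SVP. The two new contacts show C9-C5 with a bond order of 0.28 at the transition state and N4-C6 with a bond order of 0.26. The bonds within the two partners stand at C9-N8 with a bond order of 1.28, C5-C6 with a bond order of 2.39 and N4-N8 with a bond order of 2.27. C9-C5 has made 28% of its change in bond order, and N4-C6 has made 24% of its change in bond order. The two forming bonds have made 26% of their change in bond order on average, and the saddle point has a synchronicity of 0.92 at the transition state. The blind forecast that the transition state would be central does not hold: the saddle point is early. As for charge, partner A has given up 0.12 e of charge at the transition state, and partner B has taken up 0.12 e of charge at the transition state.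

The energies remain. The setting, unless another is named: free energy (low modes after Grimme, 1 M), ωB97M-V/def2-TZVP//B3LYP-D3(BJ)/def2-SVP, the gas phase, with a barrier measured from the complex of the two partners. Ring closure comes with a -44.1 kcal/mol reaction energy between the minima at the two ends of the path, in free energy (low modes after Grimme, 1 M) at ωB97M-V/def2-TZVP//B3LYP-D3(BJ)/def2-SVP in the gas phase. The continuum models give a further view of the climb. At B3LYP-D3(BJ)/def2-SVP, in electronic energy, a conductor-like polarizable continuum model of toluene in place of the gas phase raises the barrier, counted from the complex of the two partners, by 1.1 kcal/mol. At B3LYP-D3(BJ)/def2-SVP, in electronic energy, a conductor-like polarizable continuum model of acetonitrile in place of the gas phase raises the barrier, counted from the complex of the two partners, by 2.0 kcal/mol. For the height of the barrier itself, the barrier in free energy (low modes after Grimme, 1 M) above the complex of the two partners in the gas phase, always with the saddle point and the minima on both sides as optimised at B3LYP-D3(BJ)/def2-SVP, comes to 19.7 kcal/mol at B3LYP-D3(BJ)/def2-SVP, 20.7 kcal/mol at B3LYP-D3(BJ)/def2-TZVP, 20.6 kcal/mol at M06-2X/6-31G(d), 18.5 kcal/mol at PBE0-D3(BJ)/def2-SVP and 21.2 kcal/mol at ωB97M-V/def2-TZVP. The blind forecast of 24.0 kcal/mol for the barrier in free energy (low modes after Grimme, 1 M) above the complex of the two partners at ωB97M-V/def2-TZVP//B3LYP-D3(BJ)/def2-SVP in the gas phase proved 2.8 kcal/mol too high.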